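Bonds to make and break, labels as drawn: `C[c:6]1[n:5][n:2][cH:10][n:4][n:11]1.FC(F)(F)[C:1]#[CH:8]>>C[C@:6]12[N:5]=[N:2][C@H:10]([N:4]=[N:11]1)[CH:8]=[C:1]2C(F)(F)F`. The step drawn here, read from left to right, is a Diels-Alder reaction of an azine with an alkyne.

Left side, two molecules. The azine is a six-membered ring of four nitrogens and two carbons. Its nitrogens come in two adjacent pairs, N5 with N2 and N11 with N4, and these pairs separate C6 from C10. C6 carries a methyl group and C10 a hydrogen. The alkyne is a terminal one, with its triple bond between C1 and C8: C1 carries a trifluoromethyl group and C8 a hydrogen.

Right side, one molecule. Two bonds are new: C6-C1 forms and C10-C8 forms. That pairs the methyl-bearing carbon with the trifluoromethyl-bearing carbon, and the two hydrogen-bearing carbons with each other. No connection between atoms is lost, and the rest of the change is in bond orders. C6-N5, C6-N11, N2-C10 and N4-C10 drop to single bonds, while N5-N2 and N11-N4 rise to double bonds. C1-C8 drops to a double bond. The product is a bicycle with C6 and C10 as its bridgeheads, linked by three two-atom bridges: N5-N2, N11-N4 and C1-C8.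

Both reaction energies are differences between the separate, relaxed molecules of the two sides, product side less reactant side; throughout this class two molecules become one; energies, geometries and harmonic frequencies alike come from B3LYP-D3(BJ)/def2-SVP, gas phase; each species counts as an ideal gas at 1 atm, 298.15 K; what is called the entropy term is minus the temperature times the change of entropy: plus where entropy is lost, minus where it is gained. This step's reaction energy is -47.0 kcal/mol in electronic energy and -29.4 kcal/mol in free energy: a correction of +17.6 kcal/mol. Two molecules end as one, so free motion has turned into vibration: the entropy term alone comes to +15.3 kcal/mol; the rest of the correction, +2.3 kcal/mol, is zero-point energy and thermal enthalpy. Whatever the class, over 30,148 computed steps in which two molecules become one, the largest with 28 non-hydrogen atoms, the correction has a median of +18.1 kcal/mol, and four in five lie between +16.0 kcal/mol and +19.8 kcal/mol; for a similar step of a class not counted here the rule by the count of molecules says: add 18.1 kcal/mol to its electronic reaction energy; margin 2.1 kcal/mol. The margin is too narrow for some kinds of joining, though, whose correction is only about 15 kcal/mol. Taken by itself, this class has 182 counted steps with a median correction of +17.7 kcal/mol, and +15.7 kcal/mol to +19.3 kcal/mol holds four in five; this step's own correction lies inside that range. The class's rule gives a further step's reaction energy in free energy as its electronic reaction energy plus 17.7 kcal/mol, and its margin is 2.0 kcal/mol, and at least four in five of the counted corrections lie that near the median; both margins are on the correction between the two kinds of energy, neither on the level's own error. The rule by the count of molecules, worked on this step, gives -28.9 kcal/mol where the calculation has -29.4 kcal/mol: 0.5 kcal/mol apart, inside that rule's margin of 2.1 kcal/mol. The class's rule yields -47.0 kcal/mol plus 17.7 kcal/mol, that is -29.3 kcal/mol, and leaves 0.1 kcal/mol to the computed -29.4 kcal/mol: inside the class's margin of 2.0 kcal/mol; on this step the class's rule is the closer of the two.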